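Look at what sits on the reacting atoms: `C[Si](C)(C)C/C=[C:8]1/[CH2:6][C:7](=O)[O:2]1>>C[Si](C)(C)CC=[C:8]=[CH2:6].O=[C:7]=[O:2]`. The reactant holds a four-membered ring. O2 links C7 to C8. C7 carries the carbonyl oxygen, C6 is a plain methylene, and C8 holds an exocyclic double bond to a carbon bearing the trimethylsilylmethyl group. Which bonds have to change? C6-C7 breaks and O2-C8 breaks, while C6-C8 rises to a double bond and C7-O2 rises to a double bond. The step drawn here, read from left to right, is a loss of carbon dioxide from a 4-alkylidene beta-lactone to an allene.

Now hear a forecast made blind from the structures. What should push the step along? Opening the small ring and releasing carbon dioxide should both pay. Making the allene and giving up the ester unit should cost. The forecaster concluded that the products would lie below the reactant. And the climb? The forecaster pictured O2-C8 breaking further than C6-C7 at the saddle point. It expected positive character at C8 and negative character on the carboxylate fragment. The silicon should help only weakly, with that charge centred on C8. The forecaster reasoned that C6 lacked a strong donor to assist.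

Now for the calculation. What follows is electronic energy at ωB97M-V/def2-TZVP on geometries from B3LYP-D3(BJ)/def2-SVP in the gas phase wherever nothing else is named, with each barrier counted from the reactant at its lowest located minimum. How high is the saddle point? The calculation gives a 47.5 kcal/mol barrier in electronic energy above the reactant at its lowest located minimum at ωB97M-V/def2-TZVP//B3LYP-D3(BJ)/def2-SVP in the gas phase. The blind forecast of 36.0 kcal/mol for the barrier in electronic energy above the reactant at its lowest located minimum at ωB97M-V/def2-TZVP//B3LYP-D3(BJ)/def2-SVP in the gas phase came out 11.5 kcal/mol too low.

That is one kind of energy, so let us walk through the others. What does zero-point energy do? You arrive at a 44.6 kcal/mol barrier in electronic energy with zero-point energy above the reactant at its lowest located minimum at ωB97M-V/def2-TZVP//B3LYP-D3(BJ)/def2-SVP in the gas phase. Go on to enthalpy and you have a 45.0 kcal/mol barrier in enthalpy above the reactant at its lowest located minimum at ωB97M-V/def2-TZVP//B3LYP-D3(BJ)/def2-SVP in the gas phase. Next comes the quantity that governs the rate of a step: the full thermal price of carrying the reactant up to the saddle point at a given temperature. In that currency the step shows a 44.4 kcal/mol barrier in free energy (harmonic, 1 atm) above the reactant at its lowest located minimum at ωB97M-V/def2-TZVP//B3LYP-D3(BJ)/def2-SVP in the gas phase. Change the standard state and you read a 44.4 kcal/mol barrier in free energy (harmonic, 1 M) above the reactant at its lowest located minimum at ωB97M-V/def2-TZVP//B3LYP-D3(BJ)/def2-SVP in the gas phase. Give the low modes their own treatment and you get a 44.5 kcal/mol barrier in free energy (low modes after Grimme, 1 atm) above the reactant at its lowest located minimum at ωB97M-V/def2-TZVP//B3LYP-D3(BJ)/def2-SVP in the gas phase. With the standard state changed as well, there stands a 44.5 kcal/mol barrier in free energy (low modes after Grimme, 1 M) above the reactant at its lowest located minimum at ωB97M-V/def2-TZVP//B3LYP-D3(BJ)/def2-SVP in the gas phase.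

From where do you count? So far every barrier has stood on the reactant at its lowest located minimum. The minimum at the reactant end of the path is a starting point of its own, and from there you have a 47.5 kcal/mol barrier in electronic energy above the minimum at the reactant end of the path at ωB97M-V/def2-TZVP//B3LYP-D3(BJ)/def2-SVP in the gas phase.

Where does the step lead? The geometry level reports a reaction energy in electronic energy between the minima at the two ends of the path at B3LYP-D3(BJ)/def2-SVP in the gas phase that comes to -2.8 kcal/mol. The path ends with a reaction energy in electronic energy between the minima at the two ends of the path at ωB97M-V/def2-TZVP//B3LYP-D3(BJ)/def2-SVP in the gas phase that comes to -0.5 kcal/mol. Next comes a reaction energy in electronic energy between the separate, relaxed molecules of the two sides at ωB97M-V/def2-TZVP//B3LYP-D3(BJ)/def2-SVP in the gas phase that comes to 2.5 kcal/mol. The blind forecast of -17.0 kcal/mol for the reaction energy in electronic energy between the separate, relaxed molecules of the two sides at ωB97M-V/def2-TZVP//B3LYP-D3(BJ)/def2-SVP in the gas phase came out 19.5 kcal/mol too low.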